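Let us begin with what the forecaster could see: the structures, the bonds that change, the level and the medium. It could see no number of the calculation. We put the step on the board as drawn: `[C:5](=[O:1])([O:8][CH2:7][CH2:2]C[C@H](C)C1=C(C[C@H]2OC(=O)/C(=C/c3ccc(cc3)O)[C@H]2[C@@H]1OC(C)=O)C)C>>C[C:5](=[O:8])[OH:1].c1(ccc(O)cc1)/C=C1\[C@@H]2[C@@H](CC(=C([C@@H](C)C[CH:2]=[CH2:7])[C@H]2OC(C)=O)C)OC1=O`

The reaction is a loss of acetic acid from an acetate.

We start by reading the left side. H2 sits on C2, and C2 is joined to C7. C7 carries O8, O8 is joined to C5, and C5 bears O1 as its carbonyl oxygen. Comparing the two sides, we see O1-H2 form while C2-H2 and O8-C7 break. In the same step C7-C2 becomes a double bond, C5-O8 becomes a double bond and C5-O1 falls to a single bond. The acetic acid on the right holds C5, O1, O8 and H2.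

Now we follow the forecaster's thinking. The forecaster pictured a cyclic transition state with O1 reaching over to take H2 from C2. It pictured O8-C7 breaking and the double bond of C7-C2 developing in the same act. The forecaster reasoned that C7 should carry partial positive charge and the acetate unit partial negative charge. The forecaster argued that an unbranched primary C7 would give that charge little stabilisation. It judged this to be the unfavourable case. The forecaster expected no stabilisation from a medium in the gas phase. It inferred its barrier from these points. For H2 the forecaster reasoned from a basic carbonyl oxygen and a fairly late cleavage of O8-C7. It expected H2 to be shared about equally between C2 and O1. It expected C2-H2 and O1-H2 to be stretched to the same length.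

Let us turn to the calculation. The source of geometries and energies is a neural network potential, OrbMol v2. The potential aims to copy ωB97M-V in def2-TZVPD. Each electronic energy carries a correction from a small network taught on like steps at the potential's target DFT level. Here gas-phase electronic energy is meant, measured from the minimum at the start of the path.

We compare the two sides of the step and have a reaction energy of 7.4 kcal/mol between the minima at either end, with the products still together as one complex. The saddle point stands at a 52.9 kcal/mol barrier. The blind forecast of 50.0 kcal/mol for the barrier lies 2.9 kcal/mol under the calculated value. The barrier rests on a single initial conformer.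

Next we look at the bonds themselves, and the Wiberg bond orders come from GFN2-xTB. For the carbon-oxygen bond that goes, we have O8-C7 at 1.45 Å at the start of the path and O8-C7 measuring 2.02 Å at the saddle point. The saddle point shows a bond order of 0.31 for O8-C7 and a bond order of 1.42 for C7-C2. Around C5 we find a bond order of 1.42 for C5-O1 and a bond order of 1.49 for C5-O8. Around H2 the same picture has a bond order of 0.45 for C2-H2 and a bond order of 0.33 for O1-H2.

Now we write the two lengths around H2 on the board. On the carbon side we have C2-H2 at 1.09 Å at the path's reactant end and C2-H2 measuring 1.31 Å at the transition state. The guess of 1.30 Å for C2-H2 is 0.01 Å shorter than the calculated value. On the oxygen side the product has O1-H2 of length 0.98 Å at the product end, and the saddle point has an O1-H2 length of 1.34 Å at the saddle point. The guess of 1.30 Å for O1-H2 is 0.04 Å shorter than the calculated value. Electronic energies include no zero-point energy, while a hydrogen moves in this step. Not drawn is a hydrogen bond at the end, from a hydroxyl hydrogen to O8.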